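`CC(=O)c1cccc([C:4]#[N+:6][S-:9])c1.[CH:8]#[CH:7]`

On one side of this reaction C4 carries a benzene ring, with an acetyl group meta to the ring carbon that bears C4; on the other side C7 and C8 carry one hydrogen each and nothing else: `CC(=O)c1cccc([C:4]#[N+:6][S-:9])c1.[CH:8]#[CH:7]>>CC(=O)c1cccc(-[c:4]2[n:6][s:9][cH:7][cH:8]2)c1`. As drawn, from left to right, this step is a 1,3-dipolar cycloaddition of a nitrile sulfide to an alkyne. The nitrile sulfide `CC(=O)c1cccc([C:4]#[N+:6][S-:9])c1` has a chain of three atoms, C4, N6 and S9, with a triple bond drawn between C4 and N6. N6 bears a formal positive charge, and S9, at the end of the chain, bears a formal negative charge. N6 and S9 carry no substituent, and C4 is the one atom of the chain with a group on it. The alkyne `[CH:8]#[CH:7]` consists of C7 and C8, joined by a triple bond. Its two carbons bear the same substituent, hydrogen, and the two possible pairings of ends give one and the same product. Two bonds form: C4-C8 joins the carbon end of the chain to one alkyne carbon, and S9-C7 joins the sulfur end to the other. C4-N6 and C8-C7, each drawn triple among the reactants, are ring bonds on the product side. The nitrogen-sulfur bond remains, and no bond of the benzene ring or the acetyl group changes as drawn. What is new in the product `CC(=O)c1cccc(-[c:4]2[cH:8][cH:7][s:9][n:6]2)c1` is a five-membered isothiazole ring that holds no formal charge; C4 now bears the benzene ring as a ring substituent, and C7 and C8 each bear one hydrogen. Electronic energies in the gas phase, barriers from the separated molecules; both levels on geometries from B3LYP-D3(BJ)/def2-SVP. At M06-2X/def2-TZVP this step's barrier is 11.4 kcal/mol, at ωB97M-V/def2-TZVP 9.9 kcal/mol: a move by -1.5 kcal/mol. Its class, 298 steps computed alike, has a median of -1.8 kcal/mol for that change, with eight of ten from -2.5 kcal/mol to -1.2 kcal/mol: this step lies inside that span. For a next step of this class computed alike: add the class's median to the barrier at M06-2X/def2-TZVP and allow for 0.7 kcal/mol: so near the sum came to the barrier at ωB97M-V/def2-TZVP in eight of ten or more of these steps. For this step too the sum came within the allowance: 9.6 kcal/mol, 0.3 kcal/mol from its barrier at ωB97M-V/def2-TZVP.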